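I start with what is drawn. The nitrone `CC(=O)/[CH:8]=[N+:5](/C)[O-:4]` has an acetyl group on C8, a methyl group on N5, a formal positive charge on N5 and a formal negative charge on O4. The vinyl ether `CO[CH:7]=[CH2:2]` has a methoxy group on C7, and C2 is a plain methylene end. The product `CO[C@@H:7]1[O:4][N:5](C)[C@@H:8](C(C)=O)[CH2:2]1` is a ring of five atoms. C8-C2 forms. O4-C7 forms. At the saddle point the reacting atoms form a ring of five atoms, endo, with the acetyl carbonyl group s-trans to the C8-N5 double bond.

Before any number, the forecast. The forecaster reasoned that the acetyl group lowers the empty orbital of the nitrone and that the methoxy group raises the filled orbital of the alkene. It reasoned that the two partners should therefore suit each other, and that the climb should stay under that of a plain nitrone with a plain alkene. For the reaction energy, the forecaster argued that two pi bonds would be traded for two sigma bonds. It expected the lost conjugation of the acetyl group to take some of this back.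

Now I need an energy, and a convention: what follows is electronic energy at ωB97M-V/def2-TZVP on geometries from B3LYP-D3(BJ)/def2-SVP in the gas phase wherever nothing else is named, with each barrier counted from the separated molecules. For this saddle point I get a barrier in electronic energy above the separated molecules at ωB97M-V/def2-TZVP//B3LYP-D3(BJ)/def2-SVP in the gas phase that comes to 12.2 kcal/mol. The blind forecast of 13.5 kcal/mol for the barrier in electronic energy above the separated molecules at ωB97M-V/def2-TZVP//B3LYP-D3(BJ)/def2-SVP in the gas phase lies 1.3 kcal/mol over the calculated value and counts as a hit. On the other side of the hill stands a -38.3 kcal/mol reaction energy in electronic energy between the separate, relaxed molecules of the two sides at ωB97M-V/def2-TZVP//B3LYP-D3(BJ)/def2-SVP in the gas phase. As for that drop, the blind forecast of -29.0 kcal/mol for the reaction energy in electronic energy between the separate, relaxed molecules of the two sides at ωB97M-V/def2-TZVP//B3LYP-D3(BJ)/def2-SVP in the gas phase lies 9.3 kcal/mol over the calculated value.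

Next, the kind of energy. I go step by step. With vibrations at rest, going from electronic energy to electronic energy with zero-point energy at B3LYP-D3(BJ)/def2-SVP in the gas phase moves the barrier, counted from the separated molecules, by 1.0 kcal/mol, which counts as about the same. The enthalpy of activation is the gap in heat content between the saddle point and the starting molecules, thermal terms included. Here going from electronic energy to enthalpy at B3LYP-D3(BJ)/def2-SVP in the gas phase moves the barrier, counted from the separated molecules, by 0.4 kcal/mol, which counts as about the same. Then free energy: going from electronic energy to free energy (harmonic, 1 atm) at B3LYP-D3(BJ)/def2-SVP in the gas phase raises the barrier, counted from the separated molecules, by 13.8 kcal/mol. With the low modes treated and the standard state changed, the same saddle point has a barrier in free energy (low modes after Grimme, 1 M) above the separated molecules at ωB97M-V/def2-TZVP//B3LYP-D3(BJ)/def2-SVP in the gas phase that comes to 24.5 kcal/mol.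

Same geometries, other levels. Side by side, the barrier in electronic energy above the separated molecules in the gas phase, always with the saddle point and the minima on both sides as optimised at B3LYP-D3(BJ)/def2-SVP, comes to 7.6 kcal/mol at B3LYP-D3(BJ)/def2-SVP, 7.4 kcal/mol at B3LYP-D3(BJ)/6-31G(d), 13.4 kcal/mol at M06-2X/def2-TZVP, 11.1 kcal/mol at PBE0-D3(BJ)/def2-TZVP and 12.2 kcal/mol at ωB97M-V/def2-TZVP. One shift I note on its own: going from B3LYP-D3(BJ)/def2-SVP to M06-2X/def2-TZVP//B3LYP-D3(BJ)/def2-SVP, in electronic energy in the gas phase, raises the barrier, counted from the separated molecules, by 5.8 kcal/mol.

The medium comes at the end. For toluene, going from the gas phase to the SMD (solvation model based on density) continuum model of toluene at B3LYP-D3(BJ)/def2-SVP, in electronic energy, raises the barrier, counted from the separated molecules, by 1.9 kcal/mol. For acetonitrile, going from the gas phase to the SMD (solvation model based on density) continuum model of acetonitrile at B3LYP-D3(BJ)/def2-SVP, in electronic energy, raises the barrier, counted from the separated molecules, by 3.0 kcal/mol.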